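The ethyl member: `CC[N:8]([SiH3:7])[C:6](C)=[O:2]>>CC/[N:8]=[C:6](\C)[O:2][SiH3:7]`. The 3-methoxyphenyl member: `COc1cccc([N:8]([SiH3:7])[C:6](C)=[O:2])c1>>COc1cccc(/[N:8]=[C:6](\C)[O:2][SiH3:7])c1`.

One class holds both reactions shown: taken from left to right as drawn, either one is a 1,3-shift of a silyl group from nitrogen to oxygen.

In both members the same four atoms take part in the bond changes: the silicon atom Si7, the nitrogen atom N8, the carbon atom C6 and the oxygen atom O2. The left-hand side of each reaction is a silylated amide: N8 holds the silyl group through Si7 and is singly bonded to C6, which is doubly bonded to O2 and bears a methyl group. The right-hand side is a silyl imidate, an isomer of that amide. It has one new bond, Si7-O2, and Si7-N8 is lost. N8-C6 rises to a double bond, and C6-O2 drops to a single bond. The one group changed from member to member is the substituent on N8, and it is bonded to N8 on both sides of each reaction. In the ethyl member it is an ethyl group, attached through its methylene carbon. In the 3-methoxyphenyl member it is a benzene ring, attached through a ring carbon, with a methoxy group at the position meta to that carbon. The group thus sits directly on an atom whose bonds change, and three ring carbons separate the methoxy group from N8.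

Neither the kind of energy nor the level changes: each number is an electronic reaction energy at B3LYP-D3(BJ)/def2-SVP; one definition serves both members: right-hand side less left-hand side, taken between the reactant and the product, each at its lowest located minimum; lower means further towards the negative; at 1.0 kcal/mol or less apart, two reaction energies are too close to call; the same structures, those optimised in the gas phase, are used in both media.

Taken in the gas phase, the reaction energy is 5.8 kcal/mol in the ethyl member's case and 3.1 kcal/mol in the 3-methoxyphenyl member's: a difference of 2.7 kcal/mol, and the 3-methoxyphenyl member lies lower.

In a conductor-like polarizable continuum model of toluene, 7.1 kcal/mol is computed as the reaction energy of the ethyl member, 4.2 kcal/mol as that of the 3-methoxyphenyl member; the 3-methoxyphenyl member's reaction energy is the lower of the two, by 2.9 kcal/mol.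

The difference, the 3-methoxyphenyl member's reaction energy less the ethyl member's, is what a formal exchange would cost or give: the 3-methoxyphenyl member's reaction forwards together with the ethyl member's backwards.

The step from the gas phase to the conductor-like model of toluene changes the reaction energy of the ethyl member by +1.3 kcal/mol and that of the 3-methoxyphenyl member by +1.1 kcal/mol; the difference between the two changes by 0.2 kcal/mol, from -2.7 kcal/mol to -2.9 kcal/mol.

From 160 reactions of this class 216 pairs were formed and counted: a pair's difference changes by a median of 0.2 kcal/mol, against 1.1 kcal/mol for a reaction energy alone, both as sizes; in eight pairs out of ten the change is 0.3 kcal/mol or less; a lower member is named in the gas phase in 95 pairs; in the conductor-like model of toluene that member stays lower in 88, gives way in none, and the call is too close in 7; this pair was itself counted for the class.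

Given a further pair from this class, the difference in the gas phase serves as the estimate in the conductor-like model of toluene, to within 0.3 kcal/mol eight times out of ten; of the 95 ranked pairs the ranking survives in 88; one reaction energy alone shifts by 1.1 kcal/mol in the median, at least double the 0.2 kcal/mol of a difference; what is measured is the change of medium, not the error of the continuum model.

This pair: a change of 0.2 kcal/mol in the difference, within the 0.3 kcal/mol that covers eight pairs in ten; the 3-methoxyphenyl member stays the lower member, in the gas phase and in the conductor-like model of toluene.

How often such an estimate holds was counted on some computed cases of the class; for further cases it may hold less often.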